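Which bonds change in the step `C[CH:7]=[N+:2]=[N-:9].CSC1=CC(=O)[CH:4]=[CH:5]C1=O>>CSC1=CC(=O)[C@@H:4]2[C@@H:7](C)[N:2]=[N:9][C@@H:5]2C1=O`, how far have they come at the transition state, and how high is the barrier?

Partner A is `C[CH:7]=[N+:2]=[N-:9]`, which bears N2, C7 and N9, and partner B is `CSC1=CC(=O)[CH:4]=[CH:5]C1=O`, which bears C4 and C5. Starting from the frontier orbitals, partner A has the HOMO of partner A at -5.7 eV at B3LYP-D3(BJ)/def2-SVP and the LUMO of partner A at -1.2 eV at B3LYP-D3(BJ)/def2-SVP. Partner B has the HOMO of partner B at -6.7 eV at B3LYP-D3(BJ)/def2-SVP and the LUMO of partner B at -3.5 eV at B3LYP-D3(BJ)/def2-SVP. Which partner gives electrons? The gap from the HOMO of partner B to the LUMO of partner A at B3LYP-D3(BJ)/def2-SVP, 5.5 eV, is larger than the gap from the HOMO of partner A to the LUMO of partner B at B3LYP-D3(BJ)/def2-SVP, 2.2 eV.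

The step drawn here, read from left to right, is a 1,3-dipolar cycloaddition of a diazo compound to an alkene.

C7 bears a methyl group and a hydrogen, N2 is the central nitrogen, and N9 is the terminal one. C4 and C5 are the two carbons of a ring double bond in the six-membered ring of partner B. Each stands next to a carbonyl carbon, and the methylthio group sits on the other ring double bond. Two bonds form, C7-C4 and N9-C5. C7-N2 drops to a single bond, and so does C4-C5. C4, C7, N2, N9 and C5 then make up a five-membered ring in the product.

How long are the forming bonds at the transition state, and how far has each come? By bond order is meant the Wiberg bond order in the IAO basis, by charge the IAO charge, at B3LYP-D3(BJ)/def2-SVP. The optimised saddle point, with a single imaginary frequency of 376i cm-1, has 2.14 Å for C7-C4 and 2.36 Å for N9-C5 at the transition state. C7-C4 stands at 40% of its change in bond order, and N9-C5 stands at 26% of its change in bond order. On average the two forming bonds stand at 33% of their change in bond order, and the transition state is early. Among the multiple bonds, the calculation has a C7-N2 bond order of 1.24 at the transition state and a C4-C5 bond order of 1.45. The path has a single stage.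

What does it cost to bend each partner into shape? The level is ωB97M-V/def2-TZVP//B3LYP-D3(BJ)/def2-SVP in the gas phase, the energies are given in electronic energy and a barrier is counted from the complex of the two partners, unless something else is named. Bending partner A takes 17.1 kcal/mol of electronic energy to distort partner A into its transition-state shape at B3LYP-D3(BJ)/def2-SVP in the gas phase. Partner B takes 6.8 kcal/mol of electronic energy to distort partner B into its transition-state shape at B3LYP-D3(BJ)/def2-SVP in the gas phase. Against these costs stands an electronic interaction energy of -22.8 kcal/mol between the two distorted partners at the transition state at B3LYP-D3(BJ)/def2-SVP in the gas phase.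

How high is the barrier? The calculation arrives at a 10.9 kcal/mol barrier above the complex of the two partners, in electronic energy at ωB97M-V/def2-TZVP//B3LYP-D3(BJ)/def2-SVP in the gas phase. Where does the step end? It ends with a reaction energy that comes to -28.7 kcal/mol between the minima at the two ends of the path, in electronic energy at ωB97M-V/def2-TZVP//B3LYP-D3(BJ)/def2-SVP in the gas phase.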